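`C[C:8](C)=[CH:5][N:2]=[C:7]=O`

What happens when this small open-chain molecule closes on itself, and how far can I trust one barrier for that step? Start with the groups drawn around the reacting atoms: two methyl groups sit on C8, one hydrogen sits on C5, and an oxygen sits on C7 in `C[C:8](C)=[CH:5][N:2]=[C:7]=O>>C[C:8]1(C)[N:2]2[C:7](=O)[CH:5]21`. The bonds that change in this step: a carbon-carbon bond forms, a carbon-nitrogen bond forms, a carbon-carbon double bond becomes a single bond and a carbon-nitrogen double bond becomes a single bond; the members of its class, steps that start from one molecule, drawn from a public data set and recomputed here, share this pattern. In the steps of one class the same bonds change and the same ones share an atom; the members have at most 9 non-hydrogen atoms. The reactant is an open chain that ends in an isocyanate group: C8 is double-bonded to C5, C5 is single-bonded to N2, N2 is double-bonded to C7, and C7 is double-bonded to the oxygen. In the step, a new bond C5-C7 forms between the chain's inner carbon and the isocyanate carbon. A new bond C8-N2 forms as well, joining the dimethyl-bearing carbon to the nitrogen. C8-C5 drops to a single bond, and N2-C7 drops to a single bond. The product holds two three-membered rings that share the C5-N2 bond. N2 now bears three carbons, C5 bears its hydrogen and three ring neighbours, C8 bears its methyl groups and two ring neighbours, and C7 is a ring carbonyl carbon. Gas phase, electronic energies, barriers from the minimum at the reactant end of the path; the geometries come from B3LYP-D3(BJ)/def2-SVP. The barrier of this step: 73.2 kcal/mol at B3LYP/def2-SVP; 72.6 kcal/mol at B3LYP-D3(BJ)/def2-SVP; the move, -0.6 kcal/mol. Among the 91 steps of its class computed alike the median move is -0.4 kcal/mol; between -1.6 kcal/mol and +0.5 kcal/mol lie eight of ten: this step lies inside that span. In the median the class hardly moves, by -0.4 kcal/mol: what matters is the allowance; for a next step computed alike expect the barrier at B3LYP-D3(BJ)/def2-SVP within 1.2 kcal/mol of its barrier at B3LYP/def2-SVP plus the class's median: eight of ten or more of the counted steps lay inside. On this step itself the barrier at B3LYP/def2-SVP lies 0.6 kcal/mol from the one at B3LYP-D3(BJ)/def2-SVP; the median added brings it to 72.8 kcal/mol, 0.2 kcal/mol away: within the allowance. This step belongs to the 91 steps counted.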